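Look at the two reactants, `[CH2:6]=[CH:1][O:8][CH2:7][C:4](=[CH2:2])C(=O)N(C)C` and `[CH2:6]=[CH:1][O:8][CH2:7][C:4](=[CH2:2])CO`, and read what is drawn. In each, O8 bears a vinyl group made of C1 and C6. O8 is joined to C7, C7 is joined to C4, and C4 carries the methylene end C2. One thing differs: the group on C4, dimethylcarbamoyl in one member and hydroxymethyl in the other.

What happens in the step? C6-C2 forms and O8-C7 breaks. C1-O8 and C7-C4 each rise to a double bond, while C6-C1 and C4-C2 each drop to a single bond. Where does the varied group sit, then? C4 is the end of neither the forming bond nor the breaking bond, but it is bonded to both C2 and C7, and the group stands right next to those two atoms. At the transition state the reacting atoms form a ring of six atoms, a boat in both members.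

What would you expect from the structures alone? The forecaster reasoned that the dimethylcarbamoyl group would stay conjugated with the C4 double bond throughout. It reasoned, mistakenly, that this acceptor could take up the partial negative character at C2 as C2 engages C6; the group sits on the middle carbon of the allyl unit, so by conjugation it can take up negative charge at C4, not at C2. The forecaster thought the hydroxymethyl group would give no such conjugative help at C2. It judged that a contact from its hydroxyl to O8 would already exist in the reactant and would mostly cancel. The forecaster expected the dimethylcarbamoyl member to have the lower barrier, and it guessed a figure for the gap.

What follows is electronic energy at ωB97M-V/def2-TZVP on geometries from B3LYP-D3(BJ)/def2-SVP in the gas phase wherever nothing else is named, with each barrier counted from the reactant at its lowest located minimum. The blind forecast that the dimethylcarbamoyl member would have the lower barrier holds: the barrier in electronic energy above the reactant at its lowest located minimum at ωB97M-V/def2-TZVP//B3LYP-D3(BJ)/def2-SVP in the gas phase for the dimethylcarbamoyl member, 34.5 kcal/mol, is lower than that for the hydroxymethyl member, 36.8 kcal/mol. On the size of the difference, the blind forecast of 1.5 kcal/mol for the gap by which the dimethylcarbamoyl member would lie below the other, both barriers taken in electronic energy above the reactant at its lowest located minimum at ωB97M-V/def2-TZVP//B3LYP-D3(BJ)/def2-SVP in the gas phase, came out 0.8 kcal/mol too small, which counts as a hit.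

What does the swap of groups do to the barrier? In the calculation, the barrier in electronic energy above the reactant at its lowest located minimum at ωB97M-V/def2-TZVP//B3LYP-D3(BJ)/def2-SVP in the gas phase of the dimethylcarbamoyl member lies 2.3 kcal/mol below that of the hydroxymethyl member.

Now look at each transition state. Bond orders are Wiberg bond orders in the IAO basis and charges are IAO charges, at B3LYP-D3(BJ)/def2-SVP. Start with the new bond at C2, the neighbour of C4: C6-C2 at the transition state of the hydroxymethyl member, 2.45 Å, is longer than that bond at the transition state of the dimethylcarbamoyl member, 2.28 Å. And the bond at C7, the other neighbour of C4? Here O8-C7 at the transition state of the hydroxymethyl member, 1.99 Å, is longer than that bond at the transition state of the dimethylcarbamoyl member, 1.83 Å. Take the hydroxymethyl member alone: at the transition state of the hydroxymethyl member, C6-C2 is less advanced than O8-C7. Along the path, the transition state is central in both members.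

What about the atoms of the vinyl ether end? At the oxygen, the charge on O8 at the transition state of the hydroxymethyl member, -0.43 e, is more negative than that at the transition state of the dimethylcarbamoyl member, -0.40 e. At the carbon that takes the new bond, the charge on C6 at the transition state of the hydroxymethyl member, -0.34 e, and that at the transition state of the dimethylcarbamoyl member, -0.34 e, are about the same.

Where does the step end? On the product side, the reaction energy in electronic energy between the separate, relaxed molecules of the two sides at ωB97M-V/def2-TZVP//B3LYP-D3(BJ)/def2-SVP in the gas phase for the hydroxymethyl member, -19.1 kcal/mol, and that for the dimethylcarbamoyl member, -19.7 kcal/mol, are about the same. Now take the method that gave the geometries: the barrier in electronic energy above the reactant at its lowest located minimum at B3LYP-D3(BJ)/def2-SVP in the gas phase for the hydroxymethyl member, 30.5 kcal/mol, and that for the dimethylcarbamoyl member, 29.8 kcal/mol, are about the same.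

How does the barrier go with the C6-C2 distance at the transition state?

In this pair the lower barrier in electronic energy above the reactant at its lowest located minimum at ωB97M-V/def2-TZVP//B3LYP-D3(BJ)/def2-SVP in the gas phase goes with the shorter C6-C2 distance at the transition state.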